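`C/[N:8]=[N+:5](\C)[N-:9]C(=O)C(F)(F)F.COC[CH:1]=[CH2:7]>>COC[C@H:1]1[N:9](C(=O)C(F)(F)F)[N:5](C)[N:8](C)[CH2:7]1`

`C/[N:8]=[N+:5](\C)[N-:9]C(=O)C(F)(F)F.C[Se][CH:1]=[CH2:7]>>C[Se][C@H:1]1[N:9](C(=O)C(F)(F)F)[N:5](C)[N:8](C)[CH2:7]1`

Taken from left to right as drawn, each of the two reactions is a 1,3-dipolar cycloaddition of an azimine to an alkene.

One group is swapped: the methoxymethyl member has a methoxymethyl group on C1, and the methylseleno member has a methylseleno group on that carbon. On the left-hand side of each reaction stand two separate molecules. One is the azimine, shared by both members, a chain of three nitrogens: N8 carries a methyl group and is double-bonded to N5, N5 carries a methyl group and a formal plus charge, and N9 carries a formal minus charge and a trifluoroacetyl group. The other is the alkene, with a double bond between C7 and C1; C7 is a bare methylene end, and C1 has one hydrogen and the swapped group. On the right-hand side of each reaction stands one molecule, a five-membered ring of C1, N9, N5, N8 and C7, with the formal charges gone. Two bonds form: N8-C7 and N9-C1. Two double bonds are gone: C7-C1 drops to a single bond, and N8-N5 drops to a single bond. The swapped group sits directly on C1 on both sides, an atom whose bonds change. In the methoxymethyl member it is attached through its methylene carbon, with the oxygen next to that carbon; in the methylseleno member it is attached through selenium itself.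

The four reaction energies are computed at B3LYP-D3(BJ)/def2-SVP for the gas phase; the same structures, optimised at B3LYP-D3(BJ)/def2-SVP, are used for both kinds of energy, and the harmonic frequencies come from that level; two reaction energies within 1.0 kcal/mol of each other are too close to call; otherwise the more negative one is named as the lower; a reaction energy is, for both members, the difference between the separate, relaxed molecules of the two sides, left-hand side subtracted from right-hand side; free energy is meant at 298.15 K, with each molecule as an ideal gas at 1 atm; where two molecules become one, the free motion of two is traded for vibration in one, and the entropy so lost puts the reaction energy in free energy above the electronic one.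

Taken in electronic energy, the reaction energy is -51.5 kcal/mol in the methoxymethyl member's case and -49.6 kcal/mol in the methylseleno member's: a difference of 1.9 kcal/mol, and the methoxymethyl member lies lower.

The methoxymethyl member's reaction energy in free energy amounts to -31.6 kcal/mol, the methylseleno member's to -30.3 kcal/mol: the methoxymethyl member is lower in reaction energy by 1.3 kcal/mol.

The difference, the methylseleno member's reaction energy less the methoxymethyl member's, is itself a reaction energy: that of a formal exchange, the methylseleno member's reaction run forwards and the methoxymethyl member's run backwards.

The step from electronic energy to free energy changes the reaction energy of the methoxymethyl member by +19.9 kcal/mol and that of the methylseleno member by +19.3 kcal/mol: the difference goes from +1.9 kcal/mol to +1.3 kcal/mol, a change of 0.6 kcal/mol.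

Within the class (300 counted pairs from 222 reactions), this change of the kind of energy shifts a reaction energy by 19.1 kcal/mol and the difference within a pair by 0.6 kcal/mol, median sizes; in eight pairs out of ten the difference changes by at most 1.0 kcal/mol; 235 pairs can be ranked in electronic energy, and in free energy the ranking is unchanged in 219, reversed in none and lost, as too close, in 16; this pair was itself counted for the class.

If a pair is a new one of this class, the difference in electronic energy is kept as the estimate in free energy, with 1.0 kcal/mol either way covering eight cases out of ten; the ranking is kept in 219 of 235 ranked pairs; single reaction energies are shifted at least twice as much, 19.1 kcal/mol against 0.6 kcal/mol in the median; the 1.0 kcal/mol reflects how the differences scatter, not how accurate the harmonic treatment is.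

For this pair the rule is off by 0.6 kcal/mol, a miss within the 1.0 kcal/mol that covers eight pairs in ten; the methoxymethyl member stays the lower member, in electronic energy and in free energy.

How often such an estimate holds was counted on some computed cases of the class; for further cases it may hold less often.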